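Look at this reaction as drawn, and begin with the groups that sit on or next to the reacting atoms: `C[C+]([CH:3]=[CH2:1])[C:5](c1ccccc1)=[CH2:6]>>CC1=[C:5](c2ccccc2)[CH2:6][CH2:1][CH+:3]1`. The step drawn here, read from left to right, is a 4 pi electrocyclic ring closure of a pentadienyl cation.

What do you see on the left? You see an open chain of five carbons, running C1, C3, the central carbon, C5, C6, and the formal positive charge stands on that central carbon. The central carbon carries a methyl group. C5 carries a phenyl group and no hydrogen, and it is double-bonded to C6, a methylene end. On the other side, C3 carries one hydrogen and is double-bonded to C1, the second methylene end. So both ends of the chain bear two hydrogens each, and the phenyl group stands one atom in from C6, while the methyl group stands at the middle of the chain.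

Which bonds change? One bond forms: C1-C6 is the new bond, and it joins the two ends of the chain. C1-C3 drops to a single bond, and C5-C6 drops to a single bond. Nothing breaks, and no hydrogen passes from one atom to another.

What is new on the right? You now have a ring of five carbons, closed by C1-C6. C1 and C6 are ring methylene groups. The formal positive charge stands on C3, which keeps its hydrogen. The ring double bond runs between the methyl-bearing carbon and C5, which keeps its phenyl group.

Geometries from B3LYP-D3(BJ)/def2-SVP; on them electronic energies in the gas phase, barriers from the reactant at its lowest located minimum. This step's barrier reads 3.7 kcal/mol at B3LYP/def2-SVP and 3.4 kcal/mol at B3LYP-D3(BJ)/def2-SVP, a move by -0.3 kcal/mol. That move has a median of -1.3 kcal/mol in its class (188 steps computed alike) and runs from -2.4 kcal/mol to -0.2 kcal/mol in eight of ten: this step lies inside that span. Add the class's median to a barrier at B3LYP/def2-SVP: in eight of ten or more of these steps the sum lay within 1.1 kcal/mol of the barrier at B3LYP-D3(BJ)/def2-SVP; on a next step of the class allow for as much. On this step itself 3.7 kcal/mol with the median added gives 2.4 kcal/mol, 1.0 kcal/mol from the 3.4 kcal/mol at B3LYP-D3(BJ)/def2-SVP: within that allowance; taken as it is, the barrier at B3LYP/def2-SVP misses that at B3LYP-D3(BJ)/def2-SVP by 0.3 kcal/mol; this step is itself among the 188 steps counted.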